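In `C/[N+:4]([CH2-:8])=[CH:7]/c1ccc(F)cc1.C[CH:3]=[CH2:6]>>C[N:4]1[CH2:8][C@@H:3](C)[CH2:6][C@@H:7]1c1ccc(F)cc1`, N4 carries a methyl group and links C7, which bears a fluorophenyl ring, to the bare methylene end C8; C3 bears a methyl group, and C6 is the terminal methylene of the alkene. The step drawn here, read from left to right, is a 1,3-dipolar cycloaddition of an azomethine ylide to an alkene. Partner A is `[CH2-:8]/[N+:4](C)=[CH:7]\c1ccc(F)cc1`, which bears N4, C7 and C8, and partner B is `[CH2:6]=[CH:3]C`, which bears C3 and C6. Two bonds form, C7-C6 and C8-C3, and they close a ring of five atoms in the drawn product. C7-N4 drops to a single bond, and C6-C3 drops to a single bond.

The forecaster reasoned that the bare methylene end C8 would be the most carbanionic site and should reach furthest toward its partner. The forecaster expected the methyl group on C3 to lengthen that contact. It reasoned that the fluorophenyl ring should make C7 less nucleophilic. It judged that the unsubstituted carbon C6 would need less reorganisation and that this would outweigh the pull of C8. The forecaster concluded that C7-C6 would be the shorter contact and the further along, with C8-C3 the longer. The forecaster reasoned that an unactivated alkene should pose some barrier, and it thought that a nonstabilized ylide would still add readily.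

The transition state is endo, and its reacting atoms form a ring of five atoms. This saddle point, with a single imaginary frequency of 363i cm-1, has C7-C6 at 2.48 Å and C8-C3 at 2.35 Å at the transition state. The forecast of 2.22 Å for C7-C6 is 0.26 Å shorter than the calculated value. Turning to the other contact, the forecast of 2.42 Å for C8-C3 is 0.07 Å longer than the calculated value and counts as a hit. The path ends with C7-C6 at 1.55 Å at the product end of the path and C8-C3 at 1.54 Å.

How far has each bond come? Here bond orders are Wiberg bond orders in the IAO basis and charges are IAO charges, at B3LYP-D3(BJ)/def2-SVP. C7-C6 has covered 25% of the way to its product bond order at the transition state, and C8-C3 has covered 28% of the way to its product bond order. The saddle point carries a C7-C6 bond order of 0.25 and a C8-C3 bond order of 0.30, and the two forming bonds show a synchronicity of 0.93 at the transition state. The blind forecast that C7-C6 would be further along than C8-C3 at the transition state does not hold: at the transition state, C8-C3 and C7-C6 are about equally far along. The bonds of the two partners stand at a C7-N4 bond order of 1.27 at the transition state, a C6-C3 bond order of 1.63 and a C8-N4 bond order of 1.31. The transition state is early, and along the path the bonds change in one stage.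

Which partner gives electrons? Partner A has given up 0.10 e of charge at the transition state, and partner B has taken up 0.10 e of charge at the transition state. Here the level is ωB97M-V/def2-TZVP//B3LYP-D3(BJ)/def2-SVP in the gas phase, energies are told in electronic energy and a barrier is measured from the complex of the two partners, save where something else is named. Among the frontier orbitals, the gap from the HOMO of partner A to the LUMO of partner B at B3LYP-D3(BJ)/def2-SVP, 4.8 eV, is smaller than the gap from the HOMO of partner B to the LUMO of partner A at B3LYP-D3(BJ)/def2-SVP, 6.0 eV.

What does it cost to bend each partner into shape? The electronic distortion energy of partner A at B3LYP-D3(BJ)/def2-SVP in the gas phase, 9.5 kcal/mol, is larger than that of partner B, 5.7 kcal/mol. Set against that cost stands an electronic interaction energy of -14.4 kcal/mol between the two distorted partners at the transition state at B3LYP-D3(BJ)/def2-SVP in the gas phase.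

How high is the step? The calculation gives a 7.7 kcal/mol barrier in electronic energy above the complex of the two partners at ωB97M-V/def2-TZVP//B3LYP-D3(BJ)/def2-SVP in the gas phase. The blind forecast of 12.0 kcal/mol for the barrier in electronic energy above the complex of the two partners at ωB97M-V/def2-TZVP//B3LYP-D3(BJ)/def2-SVP in the gas phase lies 4.3 kcal/mol over the calculated value. The step ends at a -67.6 kcal/mol reaction energy in electronic energy between the minima at the two ends of the path at ωB97M-V/def2-TZVP//B3LYP-D3(BJ)/def2-SVP in the gas phase.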